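The forecaster could see the structures and which bonds change, and it could see no number of the calculation. The step it had before it is this: `CC(=O)O[C:1](=[CH2:3])[CH2:7][O:8][C:5](N(C)C)=[S:4]>>CC(=O)O[C:1]([CH2:3][S:4][C:5](N(C)C)=[O:8])=[CH2:7]`.

The step drawn here, read from left to right, is a concerted [3,3] rearrangement of an O-allylic thiono compound to the S-allylic thiolo compound.

What does the drawing show? S4 is double-bonded to C5, which also bears O8 and the dimethylamino group. O8 is joined to C7, C7 is joined to C1, and C1 carries the acetoxy group and a double bond to C3. S4-C3 forms and O8-C7 breaks. C5-O8 rises to a double bond and S4-C5 drops to a single bond. C7-C1 rises to a double bond and C1-C3 drops to a single bond.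

What would a reader of these structures make of the step? The forecaster reasoned that the step should run strongly downhill, because the new carbonyl would be far better stabilized than the thiocarbonyl. The forecaster concluded that such a step should have an early transition state. It expected O8-C7 to be only moderately stretched there. It thought S4-C3 would stay long, since sulfur could begin bonding at a considerable distance. It assumed that the rearrangement would need heating. It reasoned that the dimethylamino group would raise the barrier slightly.

How long is the breaking bond at the saddle point? The optimised structures have O8-C7 measuring 1.43 Å at the reactant end of the path and O8-C7 measuring 1.88 Å at the transition state. The forecast of 2.02 Å for O8-C7 came out 0.14 Å too long, which counts as a hit.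

And the forming bond? The calculation pairs S4-C3 measuring 1.85 Å at the product end of the path with S4-C3 measuring 2.54 Å at the transition state. The forecast of 2.65 Å for S4-C3 came out 0.11 Å too long, which counts as a hit.

How is the electron count shared out along the ring, and how far have the bonds come? Charges are IAO charges and bond orders are Wiberg bond orders in the IAO basis, at B3LYP-D3(BJ)/def2-SVP. On O8 the calculation sets -0.36 e on O8 at the reactant end of the path beside -0.44 e on O8 at the transition state. On C3 it sets -0.33 e on C3 at the reactant end of the path beside -0.22 e on C3 at the transition state.

The saddle point carries an O8-C7 bond order of 0.44 and an S4-C3 bond order of 0.33. Around the ring stand a C5-O8 bond order of 1.33 and an S4-C5 bond order of 1.27. The carbon frame has a C7-C1 bond order of 1.31 and a C1-C3 bond order of 1.51.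

Put as progress, O8-C7 has covered 52% of the way to its product bond order, and S4-C3 has covered 33% of the way to its product bond order. O8-C7 is further along than S4-C3 at the transition state. On average the two forming and breaking bonds stand at 43% of their change in bond order at the transition state, with a synchronicity of 0.78 at the transition state. The path has a single stage. The blind forecast that the transition state would be early does not hold: the saddle point is central.

What remains is the energy of the step. Energies are given in electronic energy at ωB97M-V/def2-TZVP//B3LYP-D3(BJ)/def2-SVP in the gas phase, unless something else is named, and a barrier is counted from the reactant at its lowest located minimum. The two ends of the step differ by a reaction energy of -13.4 kcal/mol in electronic energy between the separate, relaxed molecules of the two sides at ωB97M-V/def2-TZVP//B3LYP-D3(BJ)/def2-SVP in the gas phase.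

How high is the climb to the saddle point? The calculation gives a barrier in electronic energy above the reactant at its lowest located minimum at ωB97M-V/def2-TZVP//B3LYP-D3(BJ)/def2-SVP in the gas phase that comes to 36.3 kcal/mol. The blind forecast of 25.0 kcal/mol for the barrier in electronic energy above the reactant at its lowest located minimum at ωB97M-V/def2-TZVP//B3LYP-D3(BJ)/def2-SVP in the gas phase came out 11.3 kcal/mol too low.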